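In `[H]/[N:9]=[C:8]1\OC[C@@H]2[C@H]1[CH2:4]2` the imine carbon C8 carries the nitrogen N9, a ring oxygen and a carbon of the fused three-membered ring. C4 is the methylene member of that small ring and bears H4; it is separated from C8 by one ring carbon. N9 holds one hydrogen of its own. In the product `C1O[C@@:8]2([NH2:9])[C@H]3[C@@H]1[C@H:4]32` C8 has four single bonds and N9 has become an amino group. Reading one structure against the other, C4-H4 breaks, N9-H4 forms, C8-C4 forms, and N9-C8 drops to a single bond. The whole change is written as `[H]/[N:9]=[C:8]1\OC[C@@H]2[C@H]1[CH2:4]2>>C1O[C@@:8]2([NH2:9])[C@H]3[C@@H]1[C@H:4]32`. At the saddle point the reacting atoms C4, H4, N9 and C8 form a ring of four atoms.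

The saddle point and the minima on either side of it were optimised at B3LYP-D3(BJ)/def2-SVP, and every other level discussed below is a single point on those geometries. Two questions remain open once the structures have been read. How high is the barrier for passing H4 across such a ring while C8-C4 closes? How much does that number move when the level is changed?

On the convention, energies are given in electronic energy at B3LYP-D3(BJ)/def2-SVP in the gas phase, unless something else is named, and a barrier is counted from the minimum at the reactant end of the path. For the barrier at the four levels, with the saddle point and the minima on both sides kept as optimised at B3LYP-D3(BJ)/def2-SVP, the barrier in electronic energy above the minimum at the reactant end of the path in the gas phase comes to 91.2 kcal/mol at B3LYP-D3(BJ)/def2-SVP, 91.7 kcal/mol at B3LYP/def2-SVP, 93.1 kcal/mol at M06-2X/def2-TZVP and 91.4 kcal/mol at ωB97M-V/def2-TZVP. The dispersion term can be taken by itself: at B3LYP-D3(BJ)/def2-SVP, in electronic energy, the D3(BJ) dispersion term moves the barrier, counted from the minimum at the reactant end of the path, by 0.5 kcal/mol, which counts as about the same. Turning to the two levels with the other basis set, set against B3LYP-D3(BJ)/def2-SVP, M06-2X/def2-TZVP//B3LYP-D3(BJ)/def2-SVP raises the barrier, counted from the minimum at the reactant end of the path, by 2.0 kcal/mol, both in electronic energy in the gas phase. For the remaining level, set against B3LYP-D3(BJ)/def2-SVP, ωB97M-V/def2-TZVP//B3LYP-D3(BJ)/def2-SVP moves the barrier, counted from the minimum at the reactant end of the path, by 0.3 kcal/mol, which counts as about the same, both in electronic energy in the gas phase.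

What of the energy difference between the two minima? For the geometry's own level the calculation gives a reaction energy in electronic energy between the minima at the two ends of the path at B3LYP-D3(BJ)/def2-SVP in the gas phase that comes to 39.7 kcal/mol. With the dispersion term left out, the calculation gives a reaction energy in electronic energy between the minima at the two ends of the path at B3LYP/def2-SVP//B3LYP-D3(BJ)/def2-SVP in the gas phase that comes to 39.2 kcal/mol. Next comes a reaction energy in electronic energy between the minima at the two ends of the path at M06-2X/def2-TZVP//B3LYP-D3(BJ)/def2-SVP in the gas phase that comes to 35.1 kcal/mol. The series closes with a reaction energy in electronic energy between the minima at the two ends of the path at ωB97M-V/def2-TZVP//B3LYP-D3(BJ)/def2-SVP in the gas phase that comes to 37.1 kcal/mol.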